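`COC(=O)CC[C:3](C)=[O+:1][BH3-:7]`

Notes to self on one step. H7-C3 has to form and B7-H7 has to break. As drawn: `COC(=O)CC[C:3](C)=[O+:1][BH3-:7]>>COC(=O)CC[C@H:3](C)[O:1][BH2:7]`. As drawn, from left to right, this step is a hydride shift from boron to carbon in the Lewis adduct of a borane and a carbonyl compound.

Left side first. O1 carries a formal plus charge and B7 a formal minus charge. O1 is double-bonded to C3 and singly bonded to B7, and B7 bears three hydrogens, H7 among them. C3 also bears a methyl group and a chain of two methylene groups that ends in the ester group. C3 has three neighbours here and B7 has four.

Right side now. C3 bears the former H7, the methyl group and that same chain, and it is singly bonded to O1. O1 is singly bonded to B7, which keeps two hydrogens, and the formal charges are gone. C3 now has four neighbours and is drawn with a defined configuration, while B7 has three. C3-O1 drops to a single bond in the drawing. The ester group carries no labels and its bonds stay as drawn. B7 is joined to O1 on both sides of the arrow, and O1 to C3, so the skeleton of heavy atoms stays the same and H7 is the one atom that changes partner.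

Conventions, for the numbers to come. By bond order is meant the Wiberg bond order in the IAO basis, by charge the IAO charge. Barriers are counted from the minimum at the reactant end of the path; unless something else is named they are given in electronic energy, in the gas phase, at B3LYP-D3(BJ)/def2-SVP.

Where does the transition state lie? The transition state comes at 5% of the stretch of the path in which the bonds change. And how far have the bond changes come at the transition state? Judged by how far the bond changes have come at the transition state, 8% on average (under 40% early, over 60% late), the transition state is early; the per cent of the stretch says where it lies on the way, which is another measure. Along the path the bonds change in one stage.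

The atom to look at is H7, between C3 and B7. 5% into the stretch of the path in which the bonds change, the electronic energy at B3LYP-D3(BJ)/def2-SVP in the gas phase stands at 16.3 kcal/mol above the minimum at the reactant end of the path; H7-C3 is 2.03 Å long (bond order 0.07), B7-H7 is 1.24 Å long (0.86).

How high is the climb to the transition state? The calculation finds a barrier of 16.3 kcal/mol in electronic energy above the minimum at the reactant end of the path at B3LYP-D3(BJ)/def2-SVP in the gas phase. Beside it stands a barrier of 14.1 kcal/mol in electronic energy above the minimum at the reactant end of the path at ωB97M-V/def2-TZVP//B3LYP-D3(BJ)/def2-SVP in the gas phase.

Next, H7 again, with the eye on H7-C3 and B7-H7. 49% into the stretch of the path in which the bonds change, the electronic energy at B3LYP-D3(BJ)/def2-SVP in the gas phase stands at 1.0 kcal/mol above the minimum at the reactant end of the path; H7-C3 is 1.20 Å long (bond order 0.63), B7-H7 is 1.47 Å long (0.26).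

The point at 49% of that stretch is not the path's end: its energy stands 32.5 kcal/mol above the minimum at the product end of the path. The step has a reaction energy in electronic energy between the minima at the two ends of the path at B3LYP-D3(BJ)/def2-SVP in the gas phase that comes to -31.5 kcal/mol.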